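Start with the groups on the reacting atoms in `CC(=O)OCC(=O)[N:2]=[S@@:8](C)[CH2:1][C:5](C)=[CH2:6]>>CC(=O)OCC(=O)[N:2]([CH2:6][C:5](C)=[CH2:1])[S:8]C`. The step drawn here, read from left to right, is a [2,3] rearrangement of an allyl sulfilimine to an N-allyl sulfenamide. The left-hand molecule is a sulfilimine: sulfur S8 holds a methyl group, the methylene carbon C1 and a double bond to nitrogen N2. N2 carries an acyl group, the acetoxyacetyl group, whose carbonyl carbon is bonded directly to it. C1 is one end of an allyl unit; its neighbour C5 bears a methyl group and is double-bonded to C6, a terminal methylene carbon. The right-hand molecule is a sulfenamide. Its nitrogen N2 holds three groups: the acetoxyacetyl group, sulfur S8 with its methyl group, and the methylene carbon C6. C6-N2 forms. C1-S8 breaks. C6-C5 drops to a single bond. C5-C1 rises to a double bond, and C1 is now the terminal methylene carbon. The nitrogen-sulfur bond is drawn double on the left and single on the right.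

The structures are the gas-phase ones throughout, and a solvent model is laid on them in single-point calculations; the barriers told here are electronic energies, all at B3LYP-D3(BJ)/def2-SVP; every barrier is taken from the reactant at its lowest located minimum. This step's barrier stands at 18.0 kcal/mol in a conductor-like polarizable continuum model of acetonitrile and at 17.2 kcal/mol in the SMD (solvation model based on density) continuum model of acetonitrile, and the shift is -0.8 kcal/mol. With 70 steps of this class counted, this change of model moves the barrier by -0.7 kcal/mol in the median; -0.8 kcal/mol to -0.4 kcal/mol covers eight of ten steps; this step belongs to those counted and lies at the lower edge of that span. As for a further step of this class, the class's rule gives that step's barrier in the SMD model of acetonitrile as the one in the conductor-like model of acetonitrile less 0.7 kcal/mol; the margin that goes with the estimate is 0.3 kcal/mol, the farthest that the span runs from its median; what the margin covers is the shift's spread among the counted steps, not a model's error. Taking this step as the case, 18.0 kcal/mol less 0.7 kcal/mol is 17.3 kcal/mol, beside 17.2 kcal/mol computed in the SMD model of acetonitrile, so that 0.1 kcal/mol lies between the two, inside the margin; without the 0.7 kcal/mol of the rule the gap is 0.8 kcal/mol. On the same geometries the more reliable ωB97M-V/def2-TZVP puts this step's gas-phase barrier 12.5 kcal/mol higher than B3LYP-D3(BJ)/def2-SVP does.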